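Question: which bonds have to be made and which broken in `[CH:2]#[N+:9][S-:1].C[C:5](C)=[CH:3]c1ncco1>>C[C:5]1(C)[CH:2]=[N:9][S:1][C@@H:3]1c1ncco1`, and what sits at the reacting atoms?

The step drawn here, read from left to right, is a 1,3-dipolar cycloaddition of a nitrile sulfide to an alkene.

Answer: C2-C5 and S1-C3 have to be made, and both are new on the product side. No bond is gone outright. C2-N9, a triple bond in the nitrile sulfide, is a double bond in the product, and C5-C3, the double bond of the alkene, drops to a single bond. The nitrile sulfide is a chain of three atoms: C2 carries one hydrogen, N9 the formal positive charge and S1 the formal negative charge. C2 and S1 are the two ends of that chain. On the alkene, C5 carries two methyl groups, and C3 carries one hydrogen and an oxazole ring, joined through the ring carbon between the ring nitrogen and the ring oxygen. End C2 bonds to C5, the carbon with the methyl groups, and end S1 bonds to C3, the carbon with the oxazole ring. The product carries no formal charges and holds two rings of five atoms each. The new ring contains S1, N9, C2, C5 and C3 in that order. C3 is a stereocentre in the product, drawn with a defined configuration.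

The geometries come from B3LYP-D3(BJ)/def2-SVP and stay the same at both levels; electronic energies in the gas phase are used throughout; a reaction energy is the difference between the separate, relaxed molecules of the two sides.

From B3LYP-D3(BJ)/def2-SVP to B3LYP-D3(BJ)/def2-TZVP this step's reaction energy goes from -38.7 kcal/mol to -36.2 kcal/mol: a shift of +2.5 kcal/mol.

Among the 792 steps counted for this class, the shift has a median of +3.6 kcal/mol, eight of ten from +2.7 kcal/mol to +4.7 kcal/mol; this step, one of those counted, lies under that span.

For a further step in this class, its reaction energy at B3LYP-D3(BJ)/def2-SVP plus 3.6 kcal/mol stands for the one at B3LYP-D3(BJ)/def2-TZVP, with a margin of 1.1 kcal/mol, as far as that span reaches from the median; what the margin covers is the shift's spread among the counted steps, not the error of either level.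

Worked on this step, -38.7 kcal/mol plus 3.6 kcal/mol makes -35.1 kcal/mol; the value computed at B3LYP-D3(BJ)/def2-TZVP is -36.2 kcal/mol, a gap of 1.1 kcal/mol, inside the margin; since the margin is the span's longer side, a step beyond the end nearer the median can still lie inside it. On the same geometries the more reliable ωB97M-V/def2-TZVP gives this step a reaction energy of -48.2 kcal/mol.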